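What happens to the bonds in `C=C(C)[C:9](=[O:3])[CH:1](N)[NH:4]C>>C=C(C)[C:9]1([NH:4]C)[O:3][CH:1]1N`, and how high is the barrier of this step? The bond N4-C9 has to form, C1-O3 has to form, C1-N4 has to break, and C9-O3 drops to a single bond. A class means here the same pattern of bonds that form, break or change their order, between the same elements; its members are steps of two public data sets, computed anew. The reactant is an open-chain ketone. Its carbonyl carbon is C9, double-bonded to O3. Beyond O3, C9 carries two carbon neighbours: C1 on one side and, on the other, an isopropenyl group, which is a carbon bearing a methyl group and a terminal methylene. C1 is the carbon next to the carbonyl group. It bears one hydrogen, a primary amino group and N4. N4 is the nitrogen of a methylamino group, and it carries one hydrogen and one methyl group. Both nitrogens therefore sit on C1, and C9 bears none. In this step the methylamino group passes from C1 to C9, the neighbouring carbon, while O3 keeps its link to C9 and acquires a link to C1. The carbon-carbon bond between C1 and C9 stays in place, and the carbon-carbon double bond of the isopropenyl group stays as drawn. At the saddle point the reacting atoms C1, N4, C9 and O3 form a ring of four atoms. New in the product `C=C(C)[C:9]1([NH:4]C)[O:3][CH:1]1N` is a three-membered ring of C1, O3 and C9. C9 now bears the methylamino group and the isopropenyl group beside its two ring bonds, and C1 bears the primary amino group and its hydrogen beside its two ring bonds. Geometries from B3LYP-D3(BJ)/def2-SVP; on them electronic energies in the gas phase, barriers from the minimum at the reactant end of the path. The barrier of this step: 52.6 kcal/mol at M06-2X/def2-TZVP; 51.7 kcal/mol at ωB97M-V/def2-TZVP; the move, -0.9 kcal/mol. Eight of ten of the 96 steps of its class computed alike show a move between -2.4 kcal/mol and +0.5 kcal/mol, with a median of -0.6 kcal/mol: this step lies inside that span. In eight of ten or more of these steps the class's median, added to the barrier at M06-2X/def2-TZVP, gave the barrier at ωB97M-V/def2-TZVP to within 1.8 kcal/mol: on a next step of the class computed alike allow for that much. This step's own sum, 52.0 kcal/mol, misses its barrier at ωB97M-V/def2-TZVP by 0.3 kcal/mol: within the allowance; with nothing added the two barriers lie 0.9 kcal/mol apart; this step is itself among the 96 steps counted.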